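Start with what sits on the reacting atoms in `Clc1ccccc1[C:2]#[N+:5][S-:4].FC(F)(F)[C:7]#[CH:3]>>FC(F)(F)[c:7]1[c:2](-c2ccccc2Cl)[n:5][s:4][cH:3]1`. C2 carries a phenyl ring with a chlorine beside the point of attachment, and its neighbour N5 bears the formal plus charge. S4 stands at the end of that chain and bears the formal minus charge. On the other molecule, C7 carries the trifluoromethyl group and C3 carries a hydrogen.

The step drawn here, read from left to right, is a 1,3-dipolar cycloaddition of a nitrile sulfide to an alkyne.

Which bonds are new? They are C2-C7 and S4-C3. The product holds a five-membered ring.

What would you expect from the structures alone? The forecaster reasoned that the filled frontier orbital of the dipole should lie high. It expected the trifluoromethyl group to lower the empty orbital of the alkyne. That pairing should make the barrier low for a cycloaddition. Some distortion of both partners would still have to be paid for. For the reaction energy, the forecaster reasoned that two pi bonds would be traded for two sigma bonds. It expected the fragile dipole to be consumed and a new heterocycle to be created, and it argued that both changes would release energy.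

How high is the barrier, then? Fix the terms of the answer: the level is ωB97M-V/def2-TZVP//B3LYP-D3(BJ)/def2-SVP in the gas phase and the energies are given in electronic energy, unless something else is named; a barrier is counted from the separated molecules. The calculation gives a 6.1 kcal/mol barrier in electronic energy above the separated molecules at ωB97M-V/def2-TZVP//B3LYP-D3(BJ)/def2-SVP in the gas phase. The blind forecast of 11.0 kcal/mol for the barrier in electronic energy above the separated molecules at ωB97M-V/def2-TZVP//B3LYP-D3(BJ)/def2-SVP in the gas phase lies 4.9 kcal/mol over the calculated value.

Now leave the bare electronic energy, one kind at a time. Put in the vibrational ground state and you have a 6.5 kcal/mol barrier in electronic energy with zero-point energy above the separated molecules at ωB97M-V/def2-TZVP//B3LYP-D3(BJ)/def2-SVP in the gas phase. For the enthalpy you find a 6.3 kcal/mol barrier in enthalpy above the separated molecules at ωB97M-V/def2-TZVP//B3LYP-D3(BJ)/def2-SVP in the gas phase. The next kind brings an 18.7 kcal/mol barrier in free energy (harmonic, 1 atm) above the separated molecules at ωB97M-V/def2-TZVP//B3LYP-D3(BJ)/def2-SVP in the gas phase. With another treatment of the low modes you get a 19.8 kcal/mol barrier in free energy (low modes after Grimme, 1 atm) above the separated molecules at ωB97M-V/def2-TZVP//B3LYP-D3(BJ)/def2-SVP in the gas phase.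

What about the standard state? The standard state of a dissolved species is the reference concentration, taken as unit molarity, at which its free energy is quoted. On that reference the saddle point stands at a 16.8 kcal/mol barrier in free energy (harmonic, 1 M) above the separated molecules at ωB97M-V/def2-TZVP//B3LYP-D3(BJ)/def2-SVP in the gas phase. Its counterpart with the other low-mode treatment is a 17.9 kcal/mol barrier in free energy (low modes after Grimme, 1 M) above the separated molecules at ωB97M-V/def2-TZVP//B3LYP-D3(BJ)/def2-SVP in the gas phase.

What happens if you keep the structures and change the method? With the saddle point and the minima on both sides kept as optimised at B3LYP-D3(BJ)/def2-SVP, the barrier in electronic energy above the separated molecules in the gas phase comes to 2.7 kcal/mol at B3LYP-D3(BJ)/def2-SVP, 11.7 kcal/mol at B3LYP/6-31G(d), 3.2 kcal/mol at B3LYP-D3(BJ)/6-31G(d), 6.1 kcal/mol at B3LYP-D3(BJ)/def2-TZVP and 6.1 kcal/mol at ωB97M-V/def2-TZVP.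

Compare each of these with the level of the geometry itself. In electronic energy in the gas phase, the change from B3LYP-D3(BJ)/def2-SVP to B3LYP/6-31G(d)//B3LYP-D3(BJ)/def2-SVP raises the barrier, counted from the separated molecules, by 9.0 kcal/mol. Next, in electronic energy in the gas phase, the change from B3LYP-D3(BJ)/def2-SVP to B3LYP-D3(BJ)/6-31G(d)//B3LYP-D3(BJ)/def2-SVP moves the barrier, counted from the separated molecules, by 0.5 kcal/mol, which counts as about the same. Finally, in electronic energy in the gas phase, the change from B3LYP-D3(BJ)/def2-SVP to B3LYP-D3(BJ)/def2-TZVP//B3LYP-D3(BJ)/def2-SVP raises the barrier, counted from the separated molecules, by 3.4 kcal/mol.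

Where does the step lead? The path has a reaction energy in electronic energy between the minima at the two ends of the path at B3LYP-D3(BJ)/def2-SVP in the gas phase that comes to -73.7 kcal/mol. It also has a reaction energy in electronic energy between the minima at the two ends of the path at ωB97M-V/def2-TZVP//B3LYP-D3(BJ)/def2-SVP in the gas phase that comes to -83.7 kcal/mol. The step has a reaction energy in electronic energy between the separate, relaxed molecules of the two sides at ωB97M-V/def2-TZVP//B3LYP-D3(BJ)/def2-SVP in the gas phase that comes to -91.4 kcal/mol. The blind forecast of -68.0 kcal/mol for the reaction energy in electronic energy between the separate, relaxed molecules of the two sides at ωB97M-V/def2-TZVP//B3LYP-D3(BJ)/def2-SVP in the gas phase lies 23.4 kcal/mol over the calculated value.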